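Which bonds have to be made and broken in `C[N+:2](=[CH2:5])[CH-:8]/[C:4](C)=[C:7](/c1ncco1)[CH3:9]>>C[N:2]([CH3:5])/[CH:8]=[C:4](/C)[C:7](c1ncco1)=[CH2:9]`? H9-C9 has to break and H9-C5 has to form, with H9 passing from the methyl carbon C9 to the methylene carbon C5. The drawing asks for more than that. On the left N2 carries a positive charge and C8 a negative one, and on the right both charges are gone. N2-C5 drops to a single bond, C7-C4 drops to a single bond, C4-C8 rises to a double bond and C9-C7 rises to a double bond.

The step drawn here, read from left to right, is a [1,6] shift of hydrogen from a methyl group, cis to the dipole on the far carbon of the vinyl group, to the methylene end of a vinyl azomethine ylide, giving an N-methyl-1-aminodiene.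

A drawing carries no energy. What has to be known is how high the saddle point stands, and at which level that number was obtained. The saddle point and the minima on both sides were optimised at B3LYP-D3(BJ)/def2-SVP, and each other level below is a single point on those geometries. Three questions stay open. How high is the barrier at the level of the optimisation? What is it at B3LYP-D3(BJ)/def2-TZVP, with another basis set? What is it at M06-2X/6-31G(d)?

The level is B3LYP-D3(BJ)/def2-SVP in the gas phase, the energies are given in electronic energy and a barrier is counted from the minimum at the reactant end of the path, unless something else is named. The calculation gives a barrier of 4.2 kcal/mol in electronic energy above the minimum at the reactant end of the path at B3LYP-D3(BJ)/def2-SVP in the gas phase. How do the two ends of the path stand to each other? The step comes with a reaction energy that comes to -18.1 kcal/mol in electronic energy between the minima at the two ends of the path at B3LYP-D3(BJ)/def2-SVP in the gas phase.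

Next comes the basis set. Single points on the optimised structures yield a barrier of 6.1 kcal/mol in electronic energy above the minimum at the reactant end of the path at B3LYP-D3(BJ)/def2-TZVP//B3LYP-D3(BJ)/def2-SVP in the gas phase. Going from B3LYP-D3(BJ)/def2-SVP to B3LYP-D3(BJ)/def2-TZVP//B3LYP-D3(BJ)/def2-SVP, in electronic energy in the gas phase, raises the barrier, counted from the minimum at the reactant end of the path, by 1.9 kcal/mol. The two ends of the path come with a reaction energy that comes to -17.8 kcal/mol in electronic energy between the minima at the two ends of the path at B3LYP-D3(BJ)/def2-TZVP//B3LYP-D3(BJ)/def2-SVP in the gas phase.

What remains is a level with another functional and another basis set. Its single points yield a barrier of 4.7 kcal/mol in electronic energy above the minimum at the reactant end of the path at M06-2X/6-31G(d)//B3LYP-D3(BJ)/def2-SVP in the gas phase. Going from B3LYP-D3(BJ)/def2-SVP to M06-2X/6-31G(d)//B3LYP-D3(BJ)/def2-SVP, in electronic energy in the gas phase, moves the barrier, counted from the minimum at the reactant end of the path, by 0.5 kcal/mol: the two values count as about the same. The two ends of the path now come with a reaction energy that comes to -22.4 kcal/mol in electronic energy between the minima at the two ends of the path at M06-2X/6-31G(d)//B3LYP-D3(BJ)/def2-SVP in the gas phase.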